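How high is the barrier of the step `CC[CH:2]=[N+:7]=[N-:4].CC[C:3]#[CH:9]>>CC[C@@H:2]1[N:7]=[N:4][CH:9]=[C:3]1CC`, how long are the two forming bonds at the transition state, and where on the path does that transition state stand?

On seeing the structures, the forecaster thought that the ethyl group on C2 would raise the electron density of the diazo unit and make C2 its more nucleophilic end. The step drawn here, read from left to right, is a 1,3-dipolar cycloaddition of a diazo compound to an alkyne. Partner A is `CC[CH:2]=[N+:7]=[N-:4]`, which bears C2, N4 and N7, and partner B is `[CH:9]#[C:3]CC`, which bears C3 and C9. C2-C3 and N4-C9 are the two bonds that form, and they close a five-membered ring of C2, C3, C9, N4 and N7. C2 and C3 each carry an ethyl group, and C9 carries a hydrogen.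

The forecaster judged that an unactivated alkyl alkyne would give a mediocre orbital match with this diazo unit. It reasoned that pairing C2 with C3 would be the less natural choice, because the two ethyl groups would then sit on adjacent ring atoms and repel each other. Loss of freedom on bringing two molecules together should add an entropic penalty to the free energy. The forecaster inferred a value for the barrier from these three items. The forecaster expected C2-C3 to stay the longer contact at the transition state, since it would join two substituted carbons. It reasoned that N4-C9 should advance further, since that bond would end on the terminal carbon C9. The forecaster assumed a strongly exothermic step. It concluded that the transition state should be early, with the triple bond still intact and the diazo unit still nearly linear.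

Now to the calculation, beginning at the saddle point between the two sides. The optimised structure carries a single imaginary frequency of 442i cm-1, and the path runs in one stage. The contact between the two carbons that bear ethyl groups is the place to start. The saddle-point geometry has C2-C3 measuring 2.27 Å at the transition state, on the way to C2-C3 measuring 1.50 Å at the product end of the path. The blind forecast of 2.40 Å for C2-C3 at the transition state proved 0.13 Å too long, which counts as a hit.

The other new bond runs from the terminal nitrogen N4 to the terminal carbon C9. Here the computed structure has N4-C9 measuring 2.32 Å, on the way to N4-C9 measuring 1.43 Å at the product end of the path. The blind forecast of 2.20 Å for N4-C9 at the transition state proved 0.12 Å too short, which counts as a hit. Both bonds also take part in the motion across the saddle point: of the stretching of the two forming bonds in the imaginary mode, C2-C3 makes up 58%, and of the stretching of the two forming bonds in the imaginary mode, N4-C9 makes up 42%.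

For what comes next, by bond order is meant the Wiberg bond order in the IAO basis, by charge the IAO charge, at B3LYP-D3(BJ)/def2-SVP. How far have the two forming bonds come? The calculation assigns a C2-C3 bond order of 0.29 at the transition state and an N4-C9 bond order of 0.26. The bonds already present in the two partners stand at a C2-N7 bond order of 1.30, a C3-C9 bond order of 2.57 and an N7-N4 bond order of 2.28. C2-C3 stands at 29% of its change in bond order, and N4-C9 stands at 23% of its change in bond order. The forecaster's guess that N4-C9 would advance further than C2-C3 does not hold. The two forming bonds have made 26% of their change in bond order on average. The blind forecast that the transition state would be early holds: the transition state is early.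

That leaves the energy of the step. For the energies, the setting, unless another is named: free energy (low modes after Grimme, 1 M), ωB97M-V/def2-TZVP//B3LYP-D3(BJ)/def2-SVP, the gas phase, with a barrier measured from the separated molecules. The cost of reaching the saddle point can be split between the partners, and in electronic energy, the electronic distortion energy of partner A at B3LYP-D3(BJ)/def2-SVP in the gas phase, 15.9 kcal/mol, is larger than that of partner B, 9.6 kcal/mol. The 15.9 kcal/mol of electronic energy to distort partner A, the 9.6 kcal/mol of electronic energy to distort partner B and the electronic interaction energy of -13.1 kcal/mol between them add up to the barrier of 12.4 kcal/mol in electronic energy above the separated molecules at B3LYP-D3(BJ)/def2-SVP in the gas phase. For acetonitrile, the barrier, counted from the separated molecules, rises by 1.1 kcal/mol on the way from the gas phase into a conductor-like polarizable continuum model of acetonitrile, at B3LYP-D3(BJ)/def2-SVP, in electronic energy. For toluene, the barrier, counted from the separated molecules, moves by 0.7 kcal/mol on the way from the gas phase into a conductor-like polarizable continuum model of toluene, at B3LYP-D3(BJ)/def2-SVP, in electronic energy: the two values count as about the same.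

The free-energy barrier is the last question of the three. The barrier in free energy (low modes after Grimme, 1 M) above the separated molecules in the gas phase, always with the saddle point and the minima on both sides as optimised at B3LYP-D3(BJ)/def2-SVP, comes to 24.2 kcal/mol at B3LYP-D3(BJ)/def2-SVP, 29.1 kcal/mol at B3LYP/6-31G(d), 26.5 kcal/mol at B3LYP-D3(BJ)/def2-TZVP, 29.1 kcal/mol at M06-2X/def2-TZVP and 27.5 kcal/mol at ωB97M-V/def2-TZVP. The blind forecast of 29.0 kcal/mol for the barrier in free energy (low modes after Grimme, 1 M) above the separated molecules at ωB97M-V/def2-TZVP//B3LYP-D3(BJ)/def2-SVP in the gas phase proved 1.5 kcal/mol too high, which counts as a hit.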